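Which bonds have to be made and broken in `COC(=O)[C:5](/[CH:7]=[N:2]/c1cccc([N+](=O)[O-])c1)=[N+:8]=[N-:6]>>COC(=O)[c:5]1[cH:7][n:2](-c2cccc([N+](=O)[O-])c2)[n:6][n:8]1`? One bond has to be made, N2-N6, and none has to be broken outright. The other changes lie in bonds that stay in place. C7-C5 gains double-bond character. N2-C7 and C5-N8, drawn double in the reactant, lose double-bond character and, like N8-N6, remain as ring bonds of the product.

How are these atoms joined in the reactant? C5 carries the methyl ester group, C7 and the diazo group, which is attached through N8 and has N6 at its end. C7 bears one hydrogen and is double-bonded to N2. N2 carries the nitrophenyl group, whose nitro group stands meta to N2. As drawn, N8 bears a formal plus charge and N6 a formal minus charge.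

What ring can this chain close? Read along the chain, N6, N8, C5, C7 and N2 are five atoms in a row, with N6 and N2 at its two ends, so a bond between those ends closes a five-membered ring. Reactant and product hold the same atoms, so this step is the isomerisation of one molecule, and nothing joins or leaves.

What does the product look like? Its ring is a triazole, with N2, N6 and N8 in a row and the two carbons C5 and C7 beside each other. The ester group stays on C5 and the hydrogen on C7. The nitrophenyl group stays on N2, which is now a ring atom. The formal charges drawn on N8 and N6 are gone, and those of the nitro group stand on both sides. The ester group and the nitrophenyl ring keep their own bonds as drawn.

How high is the barrier to this ring closure?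

Each number in a solvent rests on single points at the gas-phase geometries, in electronic energy at B3LYP-D3(BJ)/def2-SVP, and is set against the gas phase; the barrier is counted from the minimum at the reactant end of the path; up to 0.5 kcal/mol counts as about the same. In the calculation, the ring closure has a barrier of 7.9 kcal/mol in the gas phase. For acetonitrile, the conductor-like model raises the barrier by 0.2 kcal/mol; SMD lowers it by 0.5 kcal/mol: both count as about the same as in the gas phase. For toluene, the conductor-like model raises the barrier by 0.1 kcal/mol; SMD lowers it by 0.6 kcal/mol: the first counts as about the same as in the gas phase. Acetonitrile and toluene leave the barrier about where the other does, 0.1 kcal/mol apart, both in the conductor-like model.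

By charge is meant the IAO charge. The labelled atoms are, as drawn, the imine nitrogen N2, the imine carbon C7, the diazo carbon C5 and the two diazo nitrogens N8 and N6, and the bonds that change at them are N2-N6, C7-C5, N2-C7, C5-N8 and N8-N6. The labelled atoms bear 0.26 e less charge, whatever its sign, at the transition state than at the reactant end of the path. In every 100 steps computed alike whose labelled atoms bear over 0.10 e less charge, signs aside, at the transition state, acetonitrile in the conductor-like model lowers the barrier in 31, raises it in 34 and leaves it about the same in 35: this step belongs to the 35 with about the same barrier; in SMD acetonitrile leaves this step's barrier about the same.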